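The bonds to make and break go by the atom labels in this drawing: `CC(=O)[N-:5]/[N+:7](C)=[N:2]/C.C[C:3](CC#N)=[CH2:1]>>CC(=O)[N:5]1[N:7](C)[N:2](C)[C@:3](C)(CC#N)[CH2:1]1`. As drawn, from left to right, this step is a 1,3-dipolar cycloaddition of an azimine to an alkene. N2-C3 and N5-C1 have to be made, and the drawing shows no atom or group leaving either partner. On the left stand two separate molecules. The azimine `C/[N:2]=[N+:7](\C)[N-:5]C(C)=O` is an open chain of three nitrogens: N5 carries the formal negative charge, N7 carries the formal positive charge, and N7 and N2 share a double bond. The alkene `[CH2:1]=[C:3](C)CC#N` has its double bond between C3 and C1. On the right stands one molecule, `CC(=O)[N:5]1[CH2:1][C@@:3](C)(CC#N)[N:2](C)[N:7]1C`, a neutral five-membered ring of N5, N7, N2, C3 and C1 in which both formal charges are gone. N2-N7 drops to a single bond, and C3-C1 drops to a single bond. The new bond N2-C3 joins a nitrogen bearing a methyl group to a carbon bearing a methyl group and a cyanomethyl group. The new bond N5-C1 joins the nitrogen bearing the acetyl group to the methylene end of the alkene. C3 is drawn as a stereocentre in the product, with one configuration shown. Everything here is at B3LYP-D3(BJ)/def2-SVP in the gas phase, the geometries and harmonic frequencies too; throughout this class two molecules become one; both reaction energies are taken between the separate, relaxed molecules of the two sides, the reactant side's energy being taken off the product side's. The correction of this step is +4.7 kcal/mol: its reaction energy is -47.1 kcal/mol in electronic energy and -42.4 kcal/mol with zero-point energy. Every vibration keeps some energy even at absolute zero, its zero-point energy; one molecule made from two has more vibrations than the two had together. Taking every class together, over 22,029 computed steps in which two molecules become one, none larger than 28 non-hydrogen atoms, around a median of +4.5 kcal/mol, four in five of the corrections lie from +3.4 kcal/mol to +5.6 kcal/mol; where no class is known, add 4.5 kcal/mol to the electronic reaction energy and keep a margin of 1.1 kcal/mol. That margin comes from the classes counted, most of them cycloadditions, and holds less often outside them. +4.6 kcal/mol is the median correction of 232 counted steps of this one class; four in five of them lie from +4.2 kcal/mol to +5.1 kcal/mol; the step told here stands inside that range. The reaction energy with zero-point energy of a further step of this class is estimated by its electronic reaction energy plus 4.6 kcal/mol, the margin being 0.5 kcal/mol (how far that range reaches from its median); a margin here is on the correction alone, not on the reaction energy's own accuracy. For this step the count of molecules alone leads to -42.6 kcal/mol, the calculation to -42.4 kcal/mol: a gap of 0.2 kcal/mol, inside the count's margin of 1.1 kcal/mol. The class's rule on this step: -47.1 kcal/mol plus 4.6 kcal/mol gives -42.5 kcal/mol, 0.1 kcal/mol from the computed -42.4 kcal/mol, inside the class's margin of 0.5 kcal/mol; of the two the class's rule lands nearer.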